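`CC(C)(C)[C@@H:2]1[O:6][C:1](=O)[C:4]1(C)C`

Start with what the drawing puts on the atoms that react: a tert-butyl group and one hydrogen on C2, two methyl groups on C4, and a carbonyl oxygen outside the ring on C1. The step as drawn is `CC(C)(C)[C@@H:2]1[O:6][C:1](=O)[C:4]1(C)C>>CC(C)(C)[CH:2]=[O:6].C[C:4](C)=[C:1]=O`. The step drawn here, read from left to right, is a [2+2] cycloreversion of a beta-lactone to a ketene and a carbonyl compound.

What do you have on the left? One molecule, `CC(C)(C)[C@@H:2]1[O:6][C:1](=O)[C:4]1(C)C`, built on a four-membered ring of C2, O6, C1 and C4. C2 is the one stereocentre of that ring, and the drawing gives it a defined configuration. What do you have on the right? Two molecules. One is `CC(C)(C)[CH:2]=[O:6]`, an aldehyde, in which C2 is the carbonyl carbon and O6 the carbonyl oxygen; C2 is drawn there with no stereocentre. The other is `C[C:4](C)=[C:1]=O`, the ketene, in which C1 is the central carbon, with a double bond to C4 and a double bond to its oxygen.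

Which bonds are gone? Two: C4-C2 breaks and O6-C1 breaks, and these are opposite sides of the ring. Which bonds are new? Here you look at bond types, since no new pair of atoms is joined. C4-C1 rises to a double bond, and C2-O6 rises to a double bond.

The level is B3LYP-D3(BJ)/def2-SVP in the gas phase, for geometries and harmonic frequencies too; both reaction energies are differences between the separate, relaxed molecules of the two sides, product side less reactant side; the class is one in which one molecule becomes two. This step has an electronic reaction energy of 31.4 kcal/mol; with zero-point energy it stands at 26.6 kcal/mol: a correction of -4.8 kcal/mol. Every vibration keeps some energy even at absolute zero, its zero-point energy; two molecules made from one have fewer vibrations together than the one had. Class aside, over 8,144 computed steps in which one molecule becomes two, none larger than 24 non-hydrogen atoms, the median correction is -3.8 kcal/mol, four in five from -5.0 kcal/mol to -2.4 kcal/mol; without a class to go by, the estimate is the electronic reaction energy less 3.8 kcal/mol, give or take 1.4 kcal/mol. Narrowed to this class (167 counted steps) the median correction is -5.1 kcal/mol and four in five fall between -5.8 kcal/mol and -4.6 kcal/mol; this step's own correction lies inside that range. The finer rule puts the reaction energy with zero-point energy of a further step of the class at its electronic reaction energy less 5.1 kcal/mol, margin 0.7 kcal/mol, as far as that range reaches from the median; a margin here is on the correction alone, not on the reaction energy's own accuracy. For this step the count of molecules alone leads to 27.6 kcal/mol, the calculation to 26.6 kcal/mol: a gap of 1.0 kcal/mol, inside the count's margin of 1.4 kcal/mol. With the class known, 31.4 kcal/mol less 5.1 kcal/mol comes to 26.3 kcal/mol, which leaves 0.3 kcal/mol to the computed 26.6 kcal/mol, inside the class's margin of 0.7 kcal/mol; the nearer estimate is the class's.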